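In `COC(=O)[c:1]1[n:3][cH:6][cH:8][n:10][n:11]1.C/[CH:4]=[CH:7]/C=O>>COC(=O)[C@:1]12[N:3]=[CH:6][C@H:8]([N:10]=[N:11]1)[C@@H:7](C=O)[C@@H:4]2C` the methyl ester group sits on C1 of the ring, a methyl group sits on C4 of the alkene and a formyl group sits on C7, while C8, the ring carbon opposite C1, carries a hydrogen. The step drawn here, read from left to right, is a Diels-Alder reaction of an azine with an alkene.

The azine is a six-membered ring of three nitrogen and three carbon atoms. Going round from C1, the ring runs through N3, C6, C8, N10 and N11 and back to C1. C1 thus stands between two nitrogens, N3 and N11, and its third neighbour is the carbonyl carbon of the ester group. C8 stands between N10 and C6, and C6 carries a hydrogen of its own and is bonded to N3. The nitrogens N10 and N11 are bonded to each other, whereas N3 stands alone between two carbons.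

The alkene is crotonaldehyde, a chain of four carbons. Its double bond C4-C7 lies between the methyl group and the formyl group, and each of these two alkene carbons also carries one hydrogen.

Two bonds form: C1-C4 and C8-C7. Each links a ring carbon to an alkene carbon, the ester-bearing C1 to the methyl-bearing C4, and the hydrogen-bearing C8 to the formyl-bearing C7. C4-C7 drops to a single bond. Within the ring, C1-N3, C1-N11, N10-C8 and C6-C8 each drop to a single bond, while N3-C6 and N11-N10 each rise to a double bond.

The product is a bicycle with C1 and C8 as its bridgeheads. Three bridges of two atoms each join them: N3 and C6, N11 and N10, and C4 and C7. C1 now bears the ester group, N3, N11 and C4, and C8 bears its hydrogen, C6, N10 and C7. The methyl and formyl groups stand on neighbouring carbons of the saturated bridge. All four reacting atoms are drawn with a defined configuration in the product, and every atom of both molecules stays in it.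

How far a bond has come means the share that it has made of its change in Wiberg bond order between the path's two ends; energies are electronic, at B3LYP-D3(BJ)/def2-SVP, in the gas phase, counted from the complex of the two partners. The step has a barrier of 25.9 kcal/mol and a reaction energy of +0.8 kcal/mol. At the saddle point C1-C4 measures 2.14 Å (bond order 0.40) and C8-C7 measures 2.05 Å (bond order 0.44). On the mean the two forming bonds have come 46% of their way at the saddle point; the 422 steps of its class computed alike show a median of 42%, eight of ten between 39% and 45%: this step lies at the upper edge of that span, within a point of its end. These steps split at their median reaction energy, -5.7 kcal/mol: the more downhill half has its saddle points at a median of 41%, the other half at 44%: in this class the bonds have come less far at the saddle points of the more downhill steps; this step is of the less downhill half. Its class beside two others computed alike, in the order of their median reaction energies; each gives that median and the median of how far the bonds have come at the saddle points: 105 steps of the kind a 1,3-dipolar cycloaddition of a carbonyl oxide to an alkene: -52.4 kcal/mol, 21%; 176 steps of the kind a six-electron ring closure of a dienylketene to a cyclohexa-2,4-dienone: -29.4 kcal/mol, 26%; this step's own class, 422 steps: -5.7 kcal/mol, 42%. On a next step of this step's class allow for 3 points to either side of the class's median: eight of ten or more of its steps lie within that; less far the more downhill that next step is. For steps of this kind the more reliable ωB97M-V/def2-TZVP puts the reaction energy about 6 kcal/mol lower than B3LYP-D3(BJ)/def2-SVP does, which would make it about -5 kcal/mol for this step. In electronic energy the step is therefore downhill, not uphill. At ωB97M-V/def2-TZVP the median reaction energy for this step's class would be about -12 kcal/mol in place of -5.7 kcal/mol.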